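`CC(=O)/[CH:3]=[CH:6]/[CH2:4][CH2:9]/[CH:2]=[CH:1]/C`

The bond to be made is C1-C3 and the bond to be broken is C9-C4 in `CC(=O)/[CH:3]=[CH:6]/[CH2:4][CH2:9]/[CH:2]=[CH:1]/C>>CC(=O)[C@@H:3]([C@@H:1](C)[CH:2]=[CH2:9])[CH:6]=[CH2:4]`. The step drawn here, read from left to right, is a Cope rearrangement.

What is the reactant? It is an open-chain ketone whose six reacting carbons run C3, C6, C4, C9, C2, C1. The double bonds are C6-C3 and C1-C2, and C4 and C9 are the methylene groups linking them. C3 bears the acetyl group and C1 bears a methyl group.

Which bonds change? C1-C3 forms, joining the two ends of the six-carbon run, and C9-C4 breaks, parting that run in the middle. C6-C3 drops to a single bond and C1-C2 drops to a single bond. C4-C6 rises to a double bond and C2-C9 rises to a double bond.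

What shape do the reacting atoms take at the saddle point? They form a ring of six atoms, C1, C2, C9, C4, C6 and C3, in a boat.

What is new in the product? C3 now bears C1, the acetyl group and a vinyl group with C4 as its methylene end. C1 now bears C3, the methyl group and a vinyl group with C9 as its methylene end. C1 and C3 are stereocentres as drawn.

In this class one molecule passes through the saddle point; its barriers here are measured from the reactant at its lowest located minimum, at B3LYP-D3(BJ)/def2-SVP, gas phase, on that level's own geometries and harmonic frequencies. At absolute zero the vibrations still hold energy, the zero-point energy; its change up to the saddle point corrects the electronic barrier. This step has an electronic barrier of 38.5 kcal/mol; with zero-point energy it stands at 37.0 kcal/mol: a correction of -1.5 kcal/mol. 506 of this class's steps give a median correction of -1.1 kcal/mol; their middle four fifths span -1.5 kcal/mol to -0.5 kcal/mol; the step told here lies at the lower end of that range. For a further step of the class: its electronic barrier less 1.1 kcal/mol, margin 0.6 kcal/mol: enough in at least four of five counted steps. Tried on this step: 38.5 kcal/mol with 1.1 kcal/mol taken off comes to 37.4 kcal/mol; the calculation gives 37.0 kcal/mol: 0.4 kcal/mol off, inside the margin. On the same geometries the more reliable ωB97M-V/def2-TZVP gives this step an electronic barrier of 46.7 kcal/mol.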